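Bonds to make and break, by atom label, in `C[C:11](=[CH2:5])/[CH:6]=[CH:2]\[CH:10]=[CH:1]/[C:4](CC#N)=[CH2:8]>>C/[C:11]1=[CH:6]/[CH:2]=[CH:10]\[CH:1]=[C:4](\CC#N)[CH2:8][CH2:5]1`. C5-C8 forms, and this new bond joins the two methylene ends of the chain. C5-C11, C6-C2, C10-C1 and C4-C8 each drop to a single bond, while C11-C6, C2-C10 and C1-C4 each rise to a double bond. Reading the drawing, the product `C/[C:11]1=[CH:6]/[CH:2]=[CH:10]\[CH:1]=[C:4](\CC#N)[CH2:8][CH2:5]1` has an eight-membered ring, with the methyl group on C11 and the side chain ending in the cyano group on C4.

The step drawn here, read from left to right, is an 8 pi electrocyclic ring closure of an octatetraene. The barrier is counted from the lowest conformer of the tetraene; the reactant end of the computed path is a coiled form of the chain that lies above that conformer, so a height counted from that end is smaller and is not the barrier of the reaction.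

The saddle point and the minima on both sides were optimised at B3LYP-D3(BJ)/def2-SVP, and each other level in these notes is a single point on those geometries. How high is the barrier at each level? How far apart do the values lie? And what reaction energy does each level give?

Conventions, so I can find them again: the level is B3LYP-D3(BJ)/def2-SVP in the gas phase, the energies are given in electronic energy and a barrier is counted from the reactant at its lowest located minimum, unless something else is named. The height of this saddle point starts the list, with the calculation giving a barrier that comes to 7.1 kcal/mol above the reactant at its lowest located minimum, in electronic energy at B3LYP-D3(BJ)/def2-SVP in the gas phase. Removing the dispersion term from the energy leaves a barrier that comes to 11.0 kcal/mol above the reactant at its lowest located minimum, in electronic energy at B3LYP/def2-SVP//B3LYP-D3(BJ)/def2-SVP in the gas phase. Swapping the basis set gives a barrier that comes to 6.5 kcal/mol above the reactant at its lowest located minimum, in electronic energy at B3LYP-D3(BJ)/6-31G(d)//B3LYP-D3(BJ)/def2-SVP in the gas phase. The next basis set in my notes gives a barrier that comes to 8.1 kcal/mol above the reactant at its lowest located minimum, in electronic energy at B3LYP-D3(BJ)/def2-TZVP//B3LYP-D3(BJ)/def2-SVP in the gas phase. Keeping that basis set, a change of functional gives a barrier that comes to 7.4 kcal/mol above the reactant at its lowest located minimum, in electronic energy at PBE0-D3(BJ)/def2-TZVP//B3LYP-D3(BJ)/def2-SVP in the gas phase. The last single point comes out with a barrier that comes to 10.4 kcal/mol above the reactant at its lowest located minimum, in electronic energy at ωB97M-V/def2-TZVP//B3LYP-D3(BJ)/def2-SVP in the gas phase.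

Now the two ends of the step, in the same order of levels. The geometry's own level has a reaction energy of -18.6 kcal/mol between the reactant and the product, each at its lowest located minimum, in electronic energy at B3LYP-D3(BJ)/def2-SVP in the gas phase. With the dispersion term removed, the entry is a reaction energy of -15.6 kcal/mol between the reactant and the product, each at its lowest located minimum, in electronic energy at B3LYP/def2-SVP//B3LYP-D3(BJ)/def2-SVP in the gas phase. The basis set swap gives a reaction energy of -18.8 kcal/mol between the reactant and the product, each at its lowest located minimum, in electronic energy at B3LYP-D3(BJ)/6-31G(d)//B3LYP-D3(BJ)/def2-SVP in the gas phase. The next basis set gives a reaction energy of -15.3 kcal/mol between the reactant and the product, each at its lowest located minimum, in electronic energy at B3LYP-D3(BJ)/def2-TZVP//B3LYP-D3(BJ)/def2-SVP in the gas phase. The change of functional gives a reaction energy of -21.2 kcal/mol between the reactant and the product, each at its lowest located minimum, in electronic energy at PBE0-D3(BJ)/def2-TZVP//B3LYP-D3(BJ)/def2-SVP in the gas phase. The last single point gives a reaction energy of -21.6 kcal/mol between the reactant and the product, each at its lowest located minimum, in electronic energy at ωB97M-V/def2-TZVP//B3LYP-D3(BJ)/def2-SVP in the gas phase.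

Then the shifts in the barrier, each set against the geometry's own level. For the dispersion term, at B3LYP-D3(BJ)/def2-SVP, in electronic energy, the D3(BJ) dispersion term lowers the barrier, counted from the reactant at its lowest located minimum, by 3.9 kcal/mol. For the basis set swap, from B3LYP-D3(BJ)/def2-SVP to B3LYP-D3(BJ)/6-31G(d)//B3LYP-D3(BJ)/def2-SVP the barrier, counted from the reactant at its lowest located minimum, moves by 0.6 kcal/mol: the two values count as about the same; both barriers are in electronic energy in the gas phase. For the next basis set, from B3LYP-D3(BJ)/def2-SVP to B3LYP-D3(BJ)/def2-TZVP//B3LYP-D3(BJ)/def2-SVP the barrier, counted from the reactant at its lowest located minimum, moves by 1.0 kcal/mol: the two values count as about the same; both barriers are in electronic energy in the gas phase. For the change of functional, from B3LYP-D3(BJ)/def2-SVP to PBE0-D3(BJ)/def2-TZVP//B3LYP-D3(BJ)/def2-SVP the barrier, counted from the reactant at its lowest located minimum, moves by 0.3 kcal/mol: the two values count as about the same; both barriers are in electronic energy in the gas phase. For the last single point, from B3LYP-D3(BJ)/def2-SVP to ωB97M-V/def2-TZVP//B3LYP-D3(BJ)/def2-SVP the barrier, counted from the reactant at its lowest located minimum, rises by 3.3 kcal/mol; both barriers are in electronic energy in the gas phase.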